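`C=[CH:6][N:8](C)[C:7](=C)[OH:2]`

A: The forecaster thought at once of the ring: four reacting atoms, O2, C7, N8 and C6, and it reasoned that so small a ring should align its orbitals poorly.

B: Let us put the structures down before going on. The reactant is `C=[CH:6][N:8](C)[C:7](=C)[OH:2]`. N8 carries a methyl group, the vinyl carbon C6, and C7, which bears the hydroxyl oxygen O2 and a methylene group.

A: And the products are `C=[C:7]=[N:8]C` and `C=[CH:6][OH:2]`. Between these pictures C6-O2 forms, while N8-C6 breaks and C7-O2 breaks. The hydroxyl group stands on C7 in the reactant and on C6 in the product.

B: What did the forecaster make of the groups?

A: The forecaster judged that the methyl and hydroxyl groups would do nothing much to ease the step. It reasoned that no group could stabilise the charge separation that a breaking carbon-nitrogen bond would demand. The forecaster argued that both products should be costly species, and it concluded that the transition state should be late. It pictured the old carbon-oxygen bond as largely broken there, and it expected the new one to be partly formed. For the barrier the forecaster thought of constrained four-centre shifts of heteroatoms that also generate a cumulene, and it expected a value above those of six-centre pericyclic steps.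

B: Then the geometry at the saddle point comes next. How long are the three bonds?

A: The calculation gives 1.83 Å for C6-O2 and 1.50 Å for N8-C6 and 2.25 Å for C7-O2 at the transition state.

B: Lengths alone do not tell me each bond's share of its change. What do we use for that?

A: A word on definitions: charges are IAO charges and bond orders are Wiberg bond orders in the IAO basis, at B3LYP-D3(BJ)/def2-SVP on the data set's geometries. By that measure the calculation gives C6-O2 with a bond order of 0.46 at the transition state and N8-C7 with a bond order of 1.74. For the two breaking bonds, the bond order of N8-C6 at the transition state, 0.85, is larger than that of C7-O2, 0.14.

B: And as shares of the change?

A: On how far each has come: C7-O2 has made 86% of its change in bond order at the transition state, and C6-O2 has made 42% of its change in bond order. For the carbon-nitrogen bond, N8-C6 has made 24% of its change in bond order. Over the set, on average the three forming and breaking bonds stand at 51% of their change in bond order.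

B: Where does the charge stand in that ring?

A: The calculation puts -0.72 e on O2 and 0.29 e on C7.

B: Now the energies. State the convention before any of them.

A: The convention is this: unless something else is named, an energy here is an electronic energy at B3LYP-D3/TZVP in the gas phase, and a barrier is counted from the reactant as the data set optimised it on its own. The RGD1 data set reports no path followed from this saddle point at a DFT level; it assigned the saddle point to this reaction with a trained classifier; the energies, at B3LYP-D3/TZVP, are the set's own, and the bond orders and charges are ours, at B3LYP-D3(BJ)/def2-SVP on the set's geometries.

B: Good. How high is the climb?

A: The calculation gives an 88.8 kcal/mol barrier in electronic energy at B3LYP-D3/TZVP in the gas phase (above the reactant as the data set optimised it on its own).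

B: And the two sides against each other?

A: The calculation gives a 26.6 kcal/mol reaction energy in electronic energy at B3LYP-D3/TZVP in the gas phase (between the molecules of the two sides, each as the data set optimised it on its own). For the way back it gives a reverse barrier of 62.2 kcal/mol in electronic energy at B3LYP-D3/TZVP in the gas phase (above the separate products, each as the data set optimised it on its own).

B: Then take the forecast item by item. The forming bond, to begin.

A: On the new carbon-oxygen bond: the blind forecast of 1.95 Å for C6-O2 at the transition state came out 0.12 Å too long, which counts as a hit.

B: The breaking carbon-oxygen bond?

A: On that length: the forecast of 1.75 Å for C7-O2 came out 0.50 Å too short.

B: The position of the transition state?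

A: On its position: the blind forecast that the transition state would be late does not hold: this is a central transition state.

B: That leaves the barrier.

A: On the barrier: the blind forecast of 62.0 kcal/mol for the barrier in electronic energy at B3LYP-D3/TZVP in the gas phase (above the reactant as the data set optimised it on its own) came out 26.8 kcal/mol too low.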